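`C[C:3]1(N)[C:1](=[O:2])[CH2:7]1`

Two ring bonds have to go in this step: C3-C1 breaks and C7-C1 breaks. C1 is the carbonyl carbon of `C[C:3]1(N)[C:1](=[O:2])[CH2:7]1`, a ring of three carbons in which C3 carries a methyl group and an amino group and C7 is a methylene. Once both bonds to C1 are cut, C1 and O2 leave as `[O+:2]#[C-:1]`, while C3 and C7 stay joined in `C[C:3](N)=[CH2:7]`. As drawn, C3-C7 rises to a double bond, and C1-O2 gains a further bond on the way to carbon monoxide. No new bond between previously unconnected atoms is needed. At the saddle point the reacting atoms form a ring of three.

What a case of this kind can show is limited and worth stating. The saddle point and the minima on both sides of it were optimised at B3LYP-D3(BJ)/def2-SVP; each further level enters only as a single point on those structures. The questions are then these. How high is the barrier to extrusion at the geometry's own level? By how much does the number move when the dispersion term is left out, and by how much when each of the two other levels is applied to the same structures? And what becomes of the reaction energy?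

On conventions, what follows is electronic energy at B3LYP-D3(BJ)/def2-SVP in the gas phase wherever nothing else is named, with each barrier counted from the minimum at the reactant end of the path. For the extrusion the calculation gives a 32.1 kcal/mol barrier in electronic energy above the minimum at the reactant end of the path at B3LYP-D3(BJ)/def2-SVP in the gas phase, and across the step it gives a reaction energy of -20.7 kcal/mol in electronic energy between the minima at the two ends of the path at B3LYP-D3(BJ)/def2-SVP in the gas phase. With the dispersion term removed the result is a 32.5 kcal/mol barrier in electronic energy above the minimum at the reactant end of the path at B3LYP/def2-SVP//B3LYP-D3(BJ)/def2-SVP in the gas phase. On that comparison, at B3LYP-D3(BJ)/def2-SVP, in electronic energy, the D3(BJ) dispersion term moves the barrier, counted from the minimum at the reactant end of the path, by 0.4 kcal/mol, which counts as about the same. The accompanying value for the step as a whole is a reaction energy of -20.9 kcal/mol in electronic energy between the minima at the two ends of the path at B3LYP/def2-SVP//B3LYP-D3(BJ)/def2-SVP in the gas phase.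

The next level in the series yields a 34.1 kcal/mol barrier in electronic energy above the minimum at the reactant end of the path at M06-2X/def2-TZVP//B3LYP-D3(BJ)/def2-SVP in the gas phase. Set against B3LYP-D3(BJ)/def2-SVP, M06-2X/def2-TZVP//B3LYP-D3(BJ)/def2-SVP raises the barrier, counted from the minimum at the reactant end of the path, by 2.0 kcal/mol, both in electronic energy in the gas phase. Between the end points this single point finds a reaction energy of -24.6 kcal/mol in electronic energy between the minima at the two ends of the path at M06-2X/def2-TZVP//B3LYP-D3(BJ)/def2-SVP in the gas phase.

The remaining level returns a 33.9 kcal/mol barrier in electronic energy above the minimum at the reactant end of the path at ωB97M-V/def2-TZVP//B3LYP-D3(BJ)/def2-SVP in the gas phase, along with a reaction energy of -25.3 kcal/mol in electronic energy between the minima at the two ends of the path at ωB97M-V/def2-TZVP//B3LYP-D3(BJ)/def2-SVP in the gas phase. Set against B3LYP-D3(BJ)/def2-SVP, ωB97M-V/def2-TZVP//B3LYP-D3(BJ)/def2-SVP raises the barrier, counted from the minimum at the reactant end of the path, by 1.8 kcal/mol, both in electronic energy in the gas phase.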